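What does a reader who sees only `[H]/[N:9]=[N:5]/[CH:7]([NH2:1])[NH:8]C(=C)C` and `[H]/[N:1]=[CH:7]/[N:5]([NH2:9])[NH:8]C(=C)C` think of at once? The forecaster pictured two events in a single step. It reasoned that the amino nitrogen N8 would walk from C7 onto the neighbouring azo nitrogen N5, and that H1 would pass from N1 to N9 in the same motion. The drawn structures show as much: N8-C7 breaks, N5-N8 forms, N1-H1 breaks and N9-H1 forms, and the reacting atoms make a ring of six atoms at the transition state.

How costly should that be? The forecaster argued that a shift of a nitrogen between two adjacent atoms would have to pass through a tight bridged arrangement. It thought that the lone pair of the migrating nitrogen would be poorly aligned there. The forecaster reasoned that the hydrogen transfer around the ring would help somewhat, but that the step would still demand much distortion. From this it expected the barrier to be high.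

Where on the path should the saddle point lie? The forecaster assumed that trading the azo unit for an imine and a further nitrogen-nitrogen single bond would be close to neutral in energy. It concluded that the transition state would be central. For such a geometry the forecaster expected N1-H1 to be stretched partway, and it expected N5-N8 to be still long, with N8 roughly midway between C7 and N5.

What has to be known before any of this can be weighed? The geometry at the saddle point comes before the energies. For the bond that carries the hydrogen away from N1, the starting value is N1-H1 at 1.02 Å at the reactant end of the path, and the optimised saddle point has N1-H1 at 1.74 Å at the transition state. The forecast of 1.30 Å for N1-H1 is 0.44 Å shorter than the calculated value. Where has H1 gone? The same structure shows N9-H1 at 1.07 Å, to be set beside N9-H1 at 1.03 Å at the product end of the path.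

Now the migrating nitrogen. Its old bond starts with N8-C7 at 1.44 Å at the reactant end of the path and stands at the saddle point with N8-C7 at 1.77 Å at the transition state. Its new bond is found with N5-N8 at 2.07 Å, against N5-N8 at 1.40 Å at the product end of the path. On this distance: the blind forecast of 1.80 Å for N5-N8 at the transition state is 0.27 Å shorter than the calculated value.

Lengths alone do not say how much bonding is left, and a second measure is needed. For that measure, bond orders are Wiberg bond orders in the IAO basis and charges are IAO charges, at B3LYP-D3(BJ)/def2-SVP. For the hydrogen, N1-H1 has covered 83% of the way to its product bond order at the transition state, and N9-H1 has covered 79% of the way to its product bond order. For the nitrogen shift, N8-C7 has covered 51% of the way to its product bond order, while N5-N8 has covered 31% of the way to its product bond order. What of the sequence? Along the path N1-H1 and N9-H1 change together, and along the path N5-N8 lags behind N8-C7. Along the path the bonds change in one stage. The two bonds that only change their order are described by a bond order of 1.55 for C7-N1 at the transition state and a bond order of 1.53 for N5-N9. Over the whole set, on average the four forming and breaking bonds stand at 61% of their change in bond order. As to the place of the saddle point, the blind forecast that the transition state would be central does not hold: this is a late transition state.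

The remaining questions are about energy, and these need a convention: the level is ωB97M-V/def2-TZVP//B3LYP-D3(BJ)/def2-SVP in the gas phase and the energies are given in electronic energy, unless something else is named; a barrier is counted from the minimum at the reactant end of the path. How do the two ends of the path compare? The computed minima yield a reaction energy in electronic energy between the minima at the two ends of the path at ωB97M-V/def2-TZVP//B3LYP-D3(BJ)/def2-SVP in the gas phase that comes to 14.8 kcal/mol. At this level the step is more uphill than the near-neutral one that the forecaster assumed. And how high is the climb? The calculation finds a barrier in electronic energy above the minimum at the reactant end of the path at ωB97M-V/def2-TZVP//B3LYP-D3(BJ)/def2-SVP in the gas phase that comes to 55.9 kcal/mol. Concerning that number, the blind forecast of 55.0 kcal/mol for the barrier in electronic energy above the minimum at the reactant end of the path at ωB97M-V/def2-TZVP//B3LYP-D3(BJ)/def2-SVP in the gas phase lies 0.9 kcal/mol under the calculated value and counts as a hit.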